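`COC[N:5]([CH:2]=[O:6])[Si:1](C)(C)C`

Look with me at the atoms around N5 in `COC[N:5]([CH:2]=[O:6])[Si:1](C)(C)C>>COC/[N:5]=[CH:2]/[O:6][Si:1](C)(C)C`. What sits on N5? You count three groups: a methoxymethyl group, a formyl group and a trimethylsilyl group. The formyl carbon is C2, the formyl oxygen is O6, and the silicon of the trimethylsilyl group is Si1. So the reactant, `COCN(C=O)[Si](C)(C)C`, is a formamide with silicon on its nitrogen. As drawn, from left to right, this step is a 1,3-shift of a silyl group from nitrogen to oxygen.

Let us go through the reacting atoms one at a time. What does Si1 carry? It has three methyl groups and N5, four bonds in all, and the three methyl groups stay on it on both sides of the reaction. What does C2 carry? It has one hydrogen, a single bond to N5 and a double bond to O6. O6 is joined to C2 alone. N5 and O6 are both bonded to C2 and have no bond to each other, so Si1 passes between two atoms that share one neighbour. And the methoxymethyl group? It reaches N5 through its methylene carbon, its ether oxygen stands one carbon away from N5, and none of its bonds change.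

Which bonds do change? Si1-N5 breaks and Si1-O6 forms. N5-C2 rises to a double bond. C2-O6 drops to a single bond. What is new in the product, `COC/[N:5]=[CH:2]/[O:6][Si:1](C)(C)C`? N5 now bears the methoxymethyl group and a double bond to C2, O6 bears Si1, and C2 keeps its hydrogen.

The geometries come from B3LYP-D3(BJ)/def2-SVP; the barriers, electronic energies in the gas phase, count from the reactant at its lowest located minimum. This step's barrier reads 23.0 kcal/mol at B3LYP/def2-SVP and 24.0 kcal/mol at B3LYP-D3(BJ)/def2-SVP, a move by +1.0 kcal/mol. Of its class 137 steps are computed alike: for them that move has a median of +1.0 kcal/mol, and eight of ten lie between +0.6 kcal/mol and +1.5 kcal/mol: this step lies inside that span. Add the class's median to a barrier at B3LYP/def2-SVP: in eight of ten or more of these steps the sum lay within 0.5 kcal/mol of the barrier at B3LYP-D3(BJ)/def2-SVP; on a next step of the class allow for as much. For this step too the sum came within the allowance: 24.0 kcal/mol, 0.0 kcal/mol from its barrier at B3LYP-D3(BJ)/def2-SVP; with nothing added the two barriers lie 1.0 kcal/mol apart; this step is one of the 137 steps counted.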